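The bonds to be made and broken are read from the drawn reaction, `CC(C)C[C:2]#[N+:1][N-:3][C:7](C)=[O:4]>>CC(C)C[c:2]1[o:4][c:7](C)[n:3][n:1]1`. As drawn, from left to right, this step is a ring closure of an N-acyl nitrile imine to a 1,3,4-oxadiazole. The one new bond is C2-O4, and no pair of bonded atoms comes apart. The reactant is an open chain that runs C2, N1, N3, C7, O4, and the two ends of this chain are the atoms that join. C2 is bonded to N1 by a triple bond and carries an isobutyl group through its methylene carbon. N1 bears the formal positive charge, and N3, bonded to it, bears the formal negative charge. C7 is the carbonyl carbon of an acetyl group: it is bonded to N3, holds a methyl group and has a double bond to O4. None of the atoms C2, N1, N3, C7 and O4 carries hydrogen. C2-O4 closes the ring. C7-O4 drops to a single bond, and N3-C7 rises to a double bond. C2-N1, triple in the reactant, is drawn double in the product. The product carries no formal charges. Its ring has five members: two carbons, two nitrogens and one oxygen. Every structure stays as optimised in the gas phase; a solvent model changes the energy alone; every barrier here is an electronic energy at B3LYP-D3(BJ)/def2-SVP; barriers are heights above the reactant at its lowest located minimum. This step's barrier is 7.3 kcal/mol in the gas phase and 7.9 kcal/mol in a conductor-like polarizable continuum model of acetonitrile: a change of +0.6 kcal/mol. With 134 steps of this class counted, the shifts centre on a median of +1.5 kcal/mol, with eight of ten inside +0.6 kcal/mol to +1.9 kcal/mol; this step is one of the counted; it lies at the lower edge of that span. When a further step of the class is taken up, the class's rule gives that step's barrier in the conductor-like model of acetonitrile as the one in the gas phase plus 1.5 kcal/mol, in most cases within 0.9 kcal/mol (so far does the span reach from its median); what the margin covers is the shift's spread among the counted steps, not a model's error; more than half of the median shift is margin here (0.9 kcal/mol of 1.5 kcal/mol): the direction carries to a further step, the size much less so. This step's barrier by the rule is 7.3 kcal/mol plus 1.5 kcal/mol, which is 8.8 kcal/mol, while the conductor-like model of acetonitrile gives 7.9 kcal/mol, and that leaves 0.9 kcal/mol, inside the margin; the barrier in the gas phase, left as it is, lies 0.6 kcal/mol from the value computed in the conductor-like model of acetonitrile: nearer than the rule's estimate.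

How often such an estimate holds was counted on some computed cases of the class; for further cases it may hold less often.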